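`Fc1cccc(-c2cc[c:9]([N+:2]#[C-:4])cc2)c1`

On the left, the ring carbon C9 bears a group of two atoms, N2 and C4, joined to the ring through N2, and each ring carbon next to C9 bears a hydrogen; with labels on those three atoms, the step is drawn as `Fc1cccc(-c2cc[c:9]([N+:2]#[C-:4])cc2)c1>>Fc1cccc(-c2cc[c:9]([C:4]#[N:2])cc2)c1`.

The step drawn here, read from left to right, is a rearrangement of an isocyanide to a nitrile.

The molecule on the left is a biphenyl with two substituents. One ring holds the isocyano group at C9, and para to C9 on that ring stands the carbon that bonds to the second ring. The second ring bears one fluorine, meta to the bond between the rings. Within the isocyano group, N2 has two neighbours, C9 and C4, and carries a formal positive charge. C4 is the terminal atom, triple-bonded to N2, and carries a formal negative charge. The molecule on the right is a biphenyl too, a nitrile, with a cyano group at C9. Here C4 has the two neighbours, C9 and N2, and N2 is the terminal atom, triple-bonded to C4. Neither of these two atoms carries a formal charge on the right. C9 is bonded to two ring carbons and N2 on the left, and to two ring carbons and C4 on the right. One bond is new on the product side: C9-C4 forms. One bond is gone from the reactant side: C9-N2 breaks.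

The energies are electronic, in the gas phase; by reaction energy is meant the difference between the reactant and the product, each at its lowest located minimum; one set of geometries, optimised at B3LYP-D3(BJ)/def2-SVP, serves both levels.

This step's reaction energy reads -19.3 kcal/mol at B3LYP-D3(BJ)/def2-SVP and -21.0 kcal/mol at B3LYP-D3(BJ)/def2-TZVP; that is a shift of -1.7 kcal/mol.

Over 192 counted steps of this class, the median shift is -1.6 kcal/mol, with eight of ten between -1.7 kcal/mol and -1.3 kcal/mol; this step, one of those counted, lies at the lower end of that span.

With a further step of this class in hand, the reaction energy at B3LYP-D3(BJ)/def2-TZVP is estimated as the one at B3LYP-D3(BJ)/def2-SVP less 1.6 kcal/mol, with a margin of 0.3 kcal/mol (how far the span above reaches from its median); the margin is on the shift between the two levels alone, not on how accurate either level is.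

Applied to this step, the rule turns -19.3 kcal/mol into -20.9 kcal/mol (less 1.6 kcal/mol), against -21.0 kcal/mol at B3LYP-D3(BJ)/def2-TZVP, 0.1 kcal/mol away, inside the margin.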